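`C[S@:6](=[O:1])[C:7]1(C2CCC2)CC[CH2:9]1`

H9-O1, H9-C9 and C7-S6 are the bonds to settle in `C[S@:6](=[O:1])[C:7]1(C2CCC2)CC[CH2:9]1>>C[S:6][OH:1].C1CC([C:7]2=[CH:9]CC2)C1`. H9-O1 forms, and H9-C9 and C7-S6 break. C9-C7 rises to a double bond, and S6-O1 drops to a single bond. The reactant `C[S@:6](=[O:1])[C:7]1(C2CCC2)CC[CH2:9]1` holds two four-membered rings joined by a single bond. S6 carries O1 and a methyl group, and it is bonded to C7, the ring carbon that also holds the second ring. C9 is the ring neighbour of C7, and H9 is one of the hydrogens on C9. The product `C[S:6][OH:1]` keeps S6, O1 and H9 in one molecule, and `C1=C(C2CCC2)CC1` keeps both rings, with the double bond in one of them. The step drawn here, read from left to right, is a sulfoxide syn elimination.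

What has to be known now? How high does the saddle point of this path stand, and above what? Does the figure stay put when the zero moves? Does it stay put when the level of theory changes while the atoms stay where they are? And where does the step end?

A barrier is a difference, so both of its ends need naming. Energies are given in electronic energy at ωB97M-V/def2-TZVP//B3LYP-D3(BJ)/def2-SVP in the gas phase and a barrier is counted from the reactant at its lowest located minimum, unless something else is named. For this saddle point the calculation finds a barrier of 39.5 kcal/mol at ωB97M-V/def2-TZVP//B3LYP-D3(BJ)/def2-SVP in the gas phase, in electronic energy, above the reactant at its lowest located minimum.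

A sceptic next asks about the lower end of that difference. The path itself starts from a minimum on the reactant side, and that minimum is a starting point of its own. Taken from there, the same saddle point carries a barrier of 37.0 kcal/mol at ωB97M-V/def2-TZVP//B3LYP-D3(BJ)/def2-SVP in the gas phase, in electronic energy, above the minimum at the reactant end of the path.

Now the method. Holding the structures fixed removes the geometry from the question, and what remains is the energy evaluation alone. Level after level on the same structures (the saddle point and the minima on both sides, from B3LYP-D3(BJ)/def2-SVP), the barrier in electronic energy above the reactant at its lowest located minimum in the gas phase reads 26.3 kcal/mol at B3LYP-D3(BJ)/def2-SVP, 28.2 kcal/mol at B3LYP/6-31G(d), 33.1 kcal/mol at B3LYP-D3(BJ)/def2-TZVP, 39.0 kcal/mol at ωB97X-D/def2-TZVP and 39.5 kcal/mol at ωB97M-V/def2-TZVP.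

Each entry can then be set, one at a time, against the level that supplied the geometries. The first comparison takes the smaller basis set without the dispersion term. With B3LYP-D3(BJ)/def2-SVP as the reference, B3LYP/6-31G(d)//B3LYP-D3(BJ)/def2-SVP gives a barrier, counted from the reactant at its lowest located minimum, that is 1.9 kcal/mol higher, in electronic energy in the gas phase. The same question goes to the next entry. With B3LYP-D3(BJ)/def2-SVP as the reference, B3LYP-D3(BJ)/def2-TZVP//B3LYP-D3(BJ)/def2-SVP gives a barrier, counted from the reactant at its lowest located minimum, that is 6.8 kcal/mol higher, in electronic energy in the gas phase. One more entry remains to be asked about, with a different functional. With B3LYP-D3(BJ)/def2-SVP as the reference, ωB97X-D/def2-TZVP//B3LYP-D3(BJ)/def2-SVP gives a barrier, counted from the reactant at its lowest located minimum, that is 12.7 kcal/mol higher, in electronic energy in the gas phase.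

The remaining question is where the path ends. The step closes with a 14.0 kcal/mol reaction energy at ωB97M-V/def2-TZVP//B3LYP-D3(BJ)/def2-SVP in the gas phase, in electronic energy, between the minima at the two ends of the path. The calculation also has a 4.8 kcal/mol reaction energy at B3LYP-D3(BJ)/def2-SVP in the gas phase, in electronic energy, between the minima at the two ends of the path.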